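At the reactant end of the path every bond of the ketone is still in place, and the whole change to come stands in the reaction as drawn: `C[Si](C)(C)C[C:3]1=[CH:1][C@@H:8](C)[C:9](=[O:4])[CH2:2]1>>C[Si](C)(C)C[C:3](/[CH:1]=[CH:8]\C)=[CH2:2].[C-:9]#[O+:4]`. As drawn, from left to right, this step is a cheletropic loss of carbon monoxide from a cyclic ketone to a diene.

Take the ketone `C[C@@H:8]1[CH:1]=[C:3](C[Si](C)(C)C)[CH2:2][C:9]1=[O:4]` atom by atom. It holds one ring of five carbons. Going round it, C3 is joined to C1 by a double bond, C1 to C8, C8 to the carbonyl carbon C9, C9 to C2, and C2 back to C3. The oxygen O4 sits on C9 by a double bond, and C9 carries nothing else beyond its two ring neighbours. So the carbonyl carbon is held in the ring by exactly two bonds, and those are the two that must go.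

The two ring neighbours of C9 are different. C8 is a stereocentre: it bears a methyl group and one hydrogen, and its remaining bond goes to the alkene carbon C1. C2 is a plain methylene with two hydrogens, and its remaining bond goes to C3. C1 bears one hydrogen. C3 bears the trimethylsilylmethyl group, a methylene linked to a silicon atom that has three methyl groups on it. This group stands on the alkene carbon next to C2, and the methyl group stands on the ring carbon next to C9.

Now the change itself. C8-C9 breaks and C2-C9 breaks in the same step. C9 leaves with O4 as carbon monoxide `[C-:9]#[O+:4]`, and C9-O4 rises to a triple bond. No atom takes on a new partner: the four ring carbons left behind keep their chain and shift their double bonds along it. C8-C1 rises to a double bond, C3-C2 rises to a double bond, and C1-C3 drops to a single bond. The chain that remains is the diene `[CH2:2]=[C:3](/[CH:1]=[CH:8]\C)C[Si](C)(C)C`. It has a methylene end at C2, the silicon group on C3, and the methyl group on C8, which is a stereocentre no longer. The double bond C8-C1 is drawn cis, with the methyl group and C3 on the same side.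

At B3LYP-D3(BJ)/def2-SVP in the gas phase: electronic energies, counted from the minimum at the reactant end of the path; a bond's progress is the share made of its change in Wiberg bond order between the path's two ends. The step has a barrier of 55.2 kcal/mol and a reaction energy of +28.3 kcal/mol. At the saddle point C8-C9 measures 2.11 Å (bond order 0.40) and C2-C9 measures 2.17 Å (bond order 0.38). 59%: so far, on the mean, the two breaking bonds have come at the saddle point; over 333 steps of the class, computed alike, the median is 58%, and the middle eight tenths run from 56% to 60%: this step lies at the upper edge of that span, within a point of its end. These steps split at their median reaction energy, +28.4 kcal/mol: the less uphill half has its saddle points at a median of 57%, the other half at 58%: within a point of each other: in this class the two halves do not part; this step is of the less uphill half. Three classes, computed alike and ordered by their median reaction energies, each with that median and, behind it, the median of how far the bonds have come at its saddle points: an allylboration of an aldehyde, 67 steps: -36.4 kcal/mol, 38%; a 1,3-dipolar cycloaddition of a nitrone to an alkene, 415 steps: -20.9 kcal/mol, 39%; this step's class, 333 steps: +28.4 kcal/mol, 58%. In this step's class the bonds have come within 2 points of the class's median in eight of ten or more of the steps: so much to allow for on a next step of the class.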